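`COc1ccc(-c2ccc3c(c2)CC[C:3]3=[O:5])cc1.[RuH:1]<-1<-2<-3<-4<-56(<-[NH2:6]CC[N]6S(=O)(c6ccc(C)cc6)=O)<-[c]6(C)[cH]5[cH]1[c]2([cH]4[cH]63)C(C)C`

The organic partner is an indanone with a methoxyphenyl group on its benzene ring, and its ketone, C3 bonded to O5, lies against a ruthenium complex: `COc1ccc(-c2ccc3c(c2)CC[C:3]3=[O:5])cc1.[RuH:1]<-1<-2<-3<-4<-56(<-[NH2:6]CC[N]6S(=O)(c6ccc(C)cc6)=O)<-[c]6(C)[cH]5[cH]1[c]2([cH]4[cH]63)C(C)C>>COc1ccc(-c2ccc3c(c2)CC[C@@H:3]3[OH:5])cc1.[Ru:1]<-1<-2<-3<-4<-56(<-[cH]7[cH]1[c]2([cH]3[cH]4[c]75C)C(C)C)[N](CC[NH:6]6)S(=O)(=O)c1ccc(cc1)C`. What happens here is the reduction of a carbonyl group by a ruthenium hydride and the amine bound beside it. At the start and at the end the two molecules make up a single complex. The origin of both energies and geometries is OrbMol v2, which is a neural network potential. C3 sits in the ring of the indanone, bonded to the benzene ring and to a methylene. At the start Ru1 carries cymene and a tosylated ethylenediamine. Ru1 also carries H1, and N6 of that diamine carries H6. Arrows mark ligand atoms that lend electrons to the metal, and neighbouring carbons with arrows are held side-on as one unit. By the drawing, C3-H1 and O5-H6 form while Ru1-H1 and N6-H6 break. Ru1, H1, C3, O5, H6 and N6 are the atoms to watch.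

The forecaster was given the structures, the type of step, the method and a remark on the start, and no number. The forecaster judged the hydride on Ru1 electron-rich, with the anionic sulfonamide nitrogen and the arene feeding the metal, and it reasoned that coordination and the tosyl group made the proton on N6 acidic. It expected the ketone to rest in a hydrogen-bonded pre-complex, with O5 accepting H6 and C3 approaching H1, so that part of the association energy was already banked. It judged C3 somewhat less electrophilic than a simple aryl ketone, given the fused ring and the weak donation from the methoxyaryl group. It reasoned that a contact between an arene hydrogen and the cymene helped the saddle point, and that the fused ring left the carbonyl open. It expected one concerted, asynchronous passage through a cyclic transition state, with the hydride moving first and the proton following late, and from this it settled on a modest barrier, a C3-H1 distance still long and a Ru1-H1 distance only slightly stretched. Finally it reasoned that the lost carbonyl conjugation and the unsaturated metal amide were partly repaid by a strong hydrogen bond from the alcohol to the basic amide nitrogen, and it judged the whole step slightly uphill.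

Now for what the calculation found. OrbMol v2 aims to copy ωB97M-V/def2-TZVPD, and a small network taught at that level on like steps corrected its electronic energies. The electronic energies hold no zero-point energy, and a hydrogen moves in this step. Gas-phase electronic energy is meant, counted from the starting form. The path climbs over a 21.2 kcal/mol barrier. A single conformer and arrangement of the partners was followed, and a lower one may exist. The guess for the barrier, 8.0 kcal/mol, ended up 13.2 kcal/mol too low. The step ends 11.9 kcal/mol above its start. On end minus start the forecaster said 2.0 kcal/mol, which is 9.9 kcal/mol too low. The final form sits behind a return barrier of 9.3 kcal/mol.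

Turning to the geometry, the hydride still bridges metal and carbon at the saddle point, nearer to carbon, while the proton is on the move. At the top of the barrier C3-H1 measures 1.25 Å. For C3-H1 at the saddle the guess came to 1.60 Å, 0.35 Å too long. Ru1-H1 is 1.93 Å at the top of the barrier. On Ru1-H1 at the transition state the forecaster named 1.72 Å, which is 0.21 Å too short. At the top of the barrier O5-H6 reads 1.33 Å, and N6-H6 is 1.16 Å at the top of the barrier. O5-C3 is 1.32 Å at the top of the barrier, and at the top of the barrier Ru1-N6 reads 2.09 Å. The angle Ru1-H1-C3 measures 150° at the top of the barrier, and the angle N6-H6-O5 measures 168° at the top of the barrier. The aromatic ring on C3 faces the ring ligand of Ru1, and the opposite arrangement was not computed. The path runs through to the alcohol, and it is less sure that no ion pair, with the hydride alone moved, lies on the way behind a saddle point of its own. No bond lengths are given for the start and the end, as too few were checked.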